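`CCC[C:9]#[N+:6][S-:1].c1coc([CH:5]=[CH2:3])n1`

The one position that varies in this series is the group on C9, in the reactant built around the three-atom unit of C9, N6 and S1, and four groups are tried there: propyl in `CCCC#[N+][S-]`, 2-fluorophenyl in `Fc1ccccc1C#[N+][S-]`, 4-chlorophenyl in `[S-][N+]#Cc1ccc(Cl)cc1` and (methoxycarbonyl)methyl in `COC(=O)CC#[N+][S-]`. The partner is the same throughout, `c1coc([CH:5]=[CH2:3])n1`, a vinyl group with an oxazole ring on C5 and a terminal methylene carbon, C3. All members share one bond change, written here for the propyl member: `CCC[C:9]#[N+:6][S-:1].c1coc([CH:5]=[CH2:3])n1>>CCC[C:9]1=[N:6][S:1][C@H:5](c2ncco2)[CH2:3]1`. Two bonds form, C9-C3 and S1-C5. C3-C5 drops to a single bond, and C9-N6, drawn as a triple bond in the reactant, is drawn as a double bond in the product. Reading round the new ring gives C9, N6, S1, C5, C3 and back to C9. The product `CCCC1=NS[C@H](c2ncco2)C1` therefore holds a new five-membered ring beside the oxazole ring.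

What differs between the members sits outside that new ring, on C9, the atom that takes up the new bond to C3. S1, at the other end of the unit, stands two bonds from C9 by way of N6. The groups fall into two pairs by the atom joined to C9. In the 2-fluorophenyl and 4-chlorophenyl members that atom is a ring carbon. The fluorine stands on the ring carbon next to it, and the chlorine stands on the ring carbon opposite it. In the propyl and (methoxycarbonyl)methyl members that atom is a methylene carbon. Propyl continues as a plain chain of two further carbons, whereas the other group has a single methylene carbon between C9 and the ester group.

Three questions stand open. How high is the barrier for each group? Does the reaction energy change from member to member along with it? And what do the transition states look like?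

Barriers are counted from the separated molecules; unless something else is named they are given in electronic energy, in the gas phase, at ωB97M-V/def2-TZVP//B3LYP-D3(BJ)/def2-SVP. Set side by side, the barrier in electronic energy above the separated molecules at ωB97M-V/def2-TZVP//B3LYP-D3(BJ)/def2-SVP in the gas phase for the propyl member, 6.2 kcal/mol, and that for the 2-fluorophenyl member, 7.1 kcal/mol, are about the same. Of the two remaining members, the barrier in electronic energy above the separated molecules at ωB97M-V/def2-TZVP//B3LYP-D3(BJ)/def2-SVP in the gas phase for the 4-chlorophenyl member, 6.8 kcal/mol, is higher than that for the (methoxycarbonyl)methyl member, 5.4 kcal/mol. The four barriers span a range of 1.7 kcal/mol between the lowest and the highest value of the barrier in electronic energy above the separated molecules at ωB97M-V/def2-TZVP//B3LYP-D3(BJ)/def2-SVP in the gas phase in the series.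

The reaction energy comes next, as every member closes the same kind of ring from the same partner. In rising order of the reaction energy in electronic energy between the separate, relaxed molecules of the two sides at ωB97M-V/def2-TZVP//B3LYP-D3(BJ)/def2-SVP in the gas phase: the (methoxycarbonyl)methyl member, -53.6 kcal/mol; the 2-fluorophenyl member, -51.1 kcal/mol, and the 4-chlorophenyl member, -51.1 kcal/mol, about the same; the propyl member, -48.5 kcal/mol.

Now the geometry of the saddle points, beginning with the two distances across the forming bonds. With a ring carbon on C9, the optimised structures have 2.21 Å for C9-C3 and 2.86 Å for S1-C5 at the transition state of the 2-fluorophenyl member, and 2.23 Å for C9-C3 and 2.88 Å for S1-C5 at the transition state of the 4-chlorophenyl member. With a methylene carbon on C9, they have 2.18 Å for C9-C3 and 2.87 Å for S1-C5 at the transition state of the propyl member, and 2.19 Å for C9-C3 and 2.91 Å for S1-C5 at the transition state of the (methoxycarbonyl)methyl member.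

Distances can also be read as bond orders. By bond order is meant the Wiberg bond order in the IAO basis, at B3LYP-D3(BJ)/def2-SVP. How far along the path do these saddle points stand? The transition state is early in all four members. For the pair with a ring carbon on C9, on average the two forming bonds stand at 26% of their change in bond order at the transition state of the 2-fluorophenyl member, and on average the two forming bonds stand at 24% of their change in bond order at the transition state of the 4-chlorophenyl member. For the pair with a methylene carbon there, on average the two forming bonds stand at 26% of their change in bond order at the transition state of the propyl member, and on average the two forming bonds stand at 25% of their change in bond order at the transition state of the (methoxycarbonyl)methyl member.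

How evenly do the two new bonds change? The calculation assigns a synchronicity of 0.82 at the transition state of the 2-fluorophenyl member and a synchronicity of 0.82 at the transition state of the 4-chlorophenyl member. The other pair comes out with a synchronicity of 0.81 at the transition state of the propyl member and a synchronicity of 0.80 at the transition state of the (methoxycarbonyl)methyl member.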